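On the board we draw `CC(C)[C:9]1=[CH:3][CH2:8]S[CH2:7]1>>CC(C)[c:9]1[cH:3][cH:8]s[cH:7]1.[H][H]`. The ring holds a sulfur with a methylene carbon on each side, C7 and C8, and those two carbons carry the hydrogens that leave: H7 on C7 and H8 on C8. C7 is bonded to C9, and C9 bears the isopropyl group. C9 is double-bonded to C3, which carries one hydrogen and is joined to C8. H8-C8 and C7-H7 break, and H8-H7 forms. Drawn with alternating bonds, the product ring has C8-C3 and C9-C7 as double bonds and C3-C9 as a single bond.

As drawn, from left to right, this step is a loss of dihydrogen from a five-membered ring (a 1,4-elimination across the ring).

The saddle point and the minima on both sides were optimised at B3LYP-D3(BJ)/def2-SVP, and every other level we use is a single point on those geometries. How high is this saddle point above the reactant? And how many kilocalories separate one level's barrier from another's for this one step? For the energies, unless the sentence names something else, read every energy as electronic energy at B3LYP-D3(BJ)/def2-SVP in the gas phase and every barrier as measured from the reactant at its lowest located minimum.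

We take the shifts one level at a time. With B3LYP-D3(BJ)/def2-SVP as the reference, M06-2X/def2-TZVP//B3LYP-D3(BJ)/def2-SVP gives a barrier, counted from the reactant at its lowest located minimum, that is 4.0 kcal/mol higher, in electronic energy in the gas phase. Next on the board, with B3LYP-D3(BJ)/def2-SVP as the reference, ωB97X-D/def2-SVP//B3LYP-D3(BJ)/def2-SVP gives a barrier, counted from the reactant at its lowest located minimum, that is 5.2 kcal/mol higher, in electronic energy in the gas phase. Keeping that functional and taking another basis set, with B3LYP-D3(BJ)/def2-SVP as the reference, ωB97X-D/6-311+G(d,p)//B3LYP-D3(BJ)/def2-SVP gives a barrier, counted from the reactant at its lowest located minimum, that is 6.1 kcal/mol higher, in electronic energy in the gas phase.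

Now we write down the barriers themselves, in the same order. The geometry's own level has a barrier that comes to 60.3 kcal/mol in electronic energy above the reactant at its lowest located minimum at B3LYP-D3(BJ)/def2-SVP in the gas phase. The calculation then offers a barrier that comes to 64.3 kcal/mol in electronic energy above the reactant at its lowest located minimum at M06-2X/def2-TZVP//B3LYP-D3(BJ)/def2-SVP in the gas phase. Beneath that entry we put a barrier that comes to 65.5 kcal/mol in electronic energy above the reactant at its lowest located minimum at ωB97X-D/def2-SVP//B3LYP-D3(BJ)/def2-SVP in the gas phase. The last line of this column holds a barrier that comes to 66.4 kcal/mol in electronic energy above the reactant at its lowest located minimum at ωB97X-D/6-311+G(d,p)//B3LYP-D3(BJ)/def2-SVP in the gas phase.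

What separates the two sides of the drawn equation, the ring on the left and the two molecules on the right? We start a new column with a reaction energy of 15.9 kcal/mol in electronic energy between the separate, relaxed molecules of the two sides at B3LYP-D3(BJ)/def2-SVP in the gas phase. Under it comes a reaction energy of 14.6 kcal/mol in electronic energy between the separate, relaxed molecules of the two sides at M06-2X/def2-TZVP//B3LYP-D3(BJ)/def2-SVP in the gas phase. The third line carries a reaction energy of 19.4 kcal/mol in electronic energy between the separate, relaxed molecules of the two sides at ωB97X-D/def2-SVP//B3LYP-D3(BJ)/def2-SVP in the gas phase. We close the column with a reaction energy of 19.5 kcal/mol in electronic energy between the separate, relaxed molecules of the two sides at ωB97X-D/6-311+G(d,p)//B3LYP-D3(BJ)/def2-SVP in the gas phase.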